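`[H]/N=C(N)\[C:1](O)=[CH:9]/[C:8](=[O:3])[OH:5]`

The reactant carries on C1 a hydroxyl group and an amidine carbon, which bears an imine nitrogen and an amino nitrogen. C9 next to it bears a single hydrogen, and C8 bears the carbonyl oxygen O3 and the hydroxyl oxygen O5. This molecule is an enol joined through C9 to a carboxylic acid, and the step is drawn as `[H]/N=C(N)\[C:1](O)=[CH:9]/[C:8](=[O:3])[OH:5]>>[H]/N=C(/N)[C:1](O)([OH:5])[CH:9]=[C:8]=[O:3]`. Sorted by what happens to the bonds, this step stands with steps that start from one molecule, from two public data sets, recomputed alike, in which likewise a carbon-oxygen bond forms, a carbon-oxygen bond breaks, a carbon-carbon single bond becomes a double bond and a carbon-carbon double bond becomes a single bond. In the steps of one class the same bonds change and the same ones share an atom; the members have at most 10 non-hydrogen atoms.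

Which bonds change between the labelled atoms? The hydroxyl oxygen O5 passes from C8 to C1: C1-O5 forms and C8-O5 breaks in the same step. C1-C9, the double bond of the enol, drops to a single bond, and C8-C9 rises to a double bond.

Which atoms make up the ring at the saddle point? There C1, C9, C8 and O5 form a four-membered ring, and O3 lies outside it.

What is new in the product? The chain now ends in a ketene, with C8 bonded to C9 and O3 alone, and C1 bears two hydroxyl groups beside the amidine carbon and C9.

Both barriers are electronic energies in the gas phase, counted from the minimum at the reactant end of the path, on geometries from B3LYP-D3(BJ)/def2-SVP. The barrier of this step: 57.7 kcal/mol at M06-2X/def2-TZVP; 53.9 kcal/mol at ωB97M-V/def2-TZVP; the move, -3.8 kcal/mol. Eight of ten of the 302 steps of its class computed alike show a move between -4.7 kcal/mol and -2.9 kcal/mol, with a median of -3.6 kcal/mol: this step lies inside that span. The barrier at M06-2X/def2-TZVP with the class's median added came within 1.1 kcal/mol of the barrier at ωB97M-V/def2-TZVP in eight of ten or more of these steps: allow for as much on a next step of the class. With nothing added this step's barriers at M06-2X/def2-TZVP and at ωB97M-V/def2-TZVP lie 3.8 kcal/mol apart; the class's median added gives a sum of 54.1 kcal/mol, 0.2 kcal/mol away: within the allowance. This step is one of the 302 steps counted.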